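Look first at what hangs on the reacting atoms. The ketone `C=C[C:4]([CH:7]=[CH2:5])=[O:3]` has its carbonyl carbon C4 flanked by two vinyl groups, and O3 sits on C4 as the carbonyl oxygen. One vinyl group brings C7 and its methylene end C5 into the reaction; the other carries no label and stays a passenger. The alkene `C/[CH:1]=[CH:8]/C` is a plain partner: C1 and C8 are joined by the double bond, each carries one methyl group and one hydrogen, and the two methyl groups lie trans across that bond. The two ends of the alkene are drawn alike.

The reaction as drawn is `C=C[C:4]([CH:7]=[CH2:5])=[O:3].C/[CH:1]=[CH:8]/C>>C=C[C:4]1=[CH:7][CH2:5][C@@H:1](C)[C@H:8](C)[O:3]1`. Two bonds form, C5-C1 and O3-C8. The new ring has six members, five carbons and one oxygen. Inside the four-atom unit of the ketone the double bonds shift: C4-O3 drops to a single bond, C5-C7 drops to a single bond, and C7-C4 rises to a double bond. C1-C8 drops to a single bond as well. The passenger vinyl group stays on C4, now next to the ring double bond.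

So where is the fork? There is none: both paths make the very same two bonds between the same atoms and are one and the same reaction, and any gap between their numbers comes only from the shapes of the structures computed, not from the handedness drawn for the product. Path 1 ends at `C=C[C:4]1=[CH:7][CH2:5][C@@H:1](C)[C@H:8](C)[O:3]1` and path 2 at `C=C[C:4]1=[CH:7][CH2:5][C@H:1](C)[C@@H:8](C)[O:3]1`. In these two drawings C1 and C8 each have the opposite handedness. The drawings are mirror images, but the hand drawn is arbitrary, as the reaction gives both enantiomers.

The forecaster reasoned that inverting both centres would give the mirror image of the product. The forecaster reasoned that neither starting molecule was chiral, and it argued that the two approaches of the alkene would be mirror images at every point. Mirror-image transition states should have identical energies, and no group should favour one approach over the other. The forecaster expected that the two barriers would coincide.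

Energies are given in electronic energy at ωB97M-V/def2-TZVP//B3LYP-D3(BJ)/def2-SVP in the gas phase and a barrier is counted from the separated molecules, unless something else is named. For the two barriers, the blind forecast that the two barriers would come out about the same holds: the barrier in electronic energy above the separated molecules at ωB97M-V/def2-TZVP//B3LYP-D3(BJ)/def2-SVP in the gas phase on path 2, 22.3 kcal/mol, and that on path 1, 21.4 kcal/mol, are about the same. Set side by side, the barrier in electronic energy above the separated molecules at ωB97M-V/def2-TZVP//B3LYP-D3(BJ)/def2-SVP in the gas phase of path 1 and that of path 2 lie 0.9 kcal/mol apart, which counts as about the same. Path 1 and path 2 are the same reaction, so there is no winner to name.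

Next come the transition states, where the reacting atoms form a ring of six atoms on both paths. To follow the bonds at these points, bond orders are Wiberg bond orders in the IAO basis, at B3LYP-D3(BJ)/def2-SVP. The transition state is early in both paths. C5-C1 is further along than O3-C8 at the transition state of path 1, with a synchronicity of 0.80 at the transition state of path 1. At the transition state of path 2, O3-C8 is less advanced than C5-C1, with a synchronicity of 0.75 at the transition state of path 2. For the progress of the bonds, the two paths are about the same in the mean share of their change in bond order that the two forming bonds have made, the share of its change in bond order that C5-C1 has made and the share of its change in bond order that O3-C8 has made, all at the transition state.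

For the two ring products, the reaction energy in electronic energy between the separate, relaxed molecules of the two sides at ωB97M-V/def2-TZVP//B3LYP-D3(BJ)/def2-SVP in the gas phase on path 2, -33.9 kcal/mol, and that on path 1, -33.9 kcal/mol, are about the same. Last comes the level used for the geometries, where the barrier in electronic energy above the separated molecules at B3LYP-D3(BJ)/def2-SVP in the gas phase on path 1, 14.6 kcal/mol, is lower than that on path 2, 16.1 kcal/mol, a gap that reflects only the shapes of the structures computed.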